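The frontier orbitals open the account, and the two molecules need their names for that: partner A is `O=[N+]([O-])[c:4]1nc[cH:2][n:7][n:9]1`, which bears C2, C4, N7 and N9, and partner B is `[CH:1]#[C:6]C[Si](C)(C)C`, which bears C1 and C6. Partner A has the HOMO of partner A at -7.6 eV at B3LYP-D3(BJ)/def2-SVP and the LUMO of partner A at -3.2 eV at B3LYP-D3(BJ)/def2-SVP. Partner B has the HOMO of partner B at -6.8 eV at B3LYP-D3(BJ)/def2-SVP and the LUMO of partner B at 1.1 eV at B3LYP-D3(BJ)/def2-SVP.

Which pairing of a filled orbital with an empty one has the narrower gap? The gap from the HOMO of partner A to the LUMO of partner B at B3LYP-D3(BJ)/def2-SVP, 8.6 eV, is larger than the gap from the HOMO of partner B to the LUMO of partner A at B3LYP-D3(BJ)/def2-SVP, 3.6 eV.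

The reaction as drawn is `O=[N+]([O-])[c:4]1nc[cH:2][n:7][n:9]1.C[Si](C)(C)C[C:6]#[CH:1]>>C[Si](C)(C)C[c:6]1[c:4]([N+](=O)[O-])nc[cH:2][cH:1]1.[N:7]#[N:9]`. As drawn, from left to right, this step is a Diels-Alder reaction of a triazine or pyridazine with an alkyne in which dinitrogen leaves in the same kinetic step. From the saddle point the path followed at this level leads down to the aromatic ring and dinitrogen and passes the bicyclic adduct's geometry without stopping at a minimum.

What do the drawn structures say about the reacting atoms? Partner A is a six-membered ring with three nitrogens. A nitro group sits on C4, whose ring neighbours are N9 and the third nitrogen. N9 is bonded to N7, and N7 to C2, which bears hydrogen. Partner B is a terminal alkyne: C1 bears hydrogen, and C6 bears a methylene that carries the trimethylsilyl group.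

Which bonds have to change? C4-C6 and C2-C1 form, C4-N9 and N7-C2 break, and N7 and N9 leave as dinitrogen. In the new ring, the nitro group on C4 stands beside the methylene on C6. Three things stay open: what the four bonds look like at the saddle point, which way charge moves between the partners, and how high that point lies.

How long are the four bonds there? The optimised saddle point has C4-C6 at 2.51 Å and C2-C1 at 1.99 Å and C4-N9 at 1.36 Å and N7-C2 at 1.39 Å at the transition state.

How far has each bond travelled? The bond orders are of Wiberg's kind, in the IAO basis and the charges are IAO charges, at B3LYP-D3(BJ)/def2-SVP. C4-C6 has made 16% of its change in bond order at the transition state, and C2-C1 has made 30% of its change in bond order. C4-N9 has made 13% of its change in bond order, and N7-C2 has made 19% of its change in bond order. The four forming and breaking bonds have made 20% of their change in bond order on average, and the saddle point is early.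

In what sequence do the bonds move? Along the path C4-C6 changes before N7-C2, and along the path C2-C1 changes before N7-C2. Along the path N7-C2 and C4-N9 change together. The path runs in two stages through a single transition state, with no minimum between them.

Which partner gives electrons? Partner B has given up 0.17 e of charge at the transition state, and partner A has taken up 0.17 e of charge at the transition state.

Now the energies. Unless something else is named, an energy here is an electronic energy with zero-point energy at M06-2X/def2-TZVP on geometries from B3LYP-D3(BJ)/def2-SVP in the gas phase and a barrier is counted from the complex of the two partners.

How high is the saddle point? The calculation gives a barrier of 25.7 kcal/mol above the complex of the two partners, in electronic energy with zero-point energy at M06-2X/def2-TZVP//B3LYP-D3(BJ)/def2-SVP in the gas phase.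

What does it cost to bend each partner into shape? The electronic distortion energy of partner B at B3LYP-D3(BJ)/def2-SVP in the gas phase, 14.4 kcal/mol, is smaller than that of partner A, 22.5 kcal/mol. The 22.5 kcal/mol of electronic energy to distort partner A, the 14.4 kcal/mol of electronic energy to distort partner B and the electronic interaction energy of -25.7 kcal/mol between them add up to the barrier of 11.2 kcal/mol in electronic energy above the separated molecules at B3LYP-D3(BJ)/def2-SVP in the gas phase.

Where does the step end? Computed from one end of the path to the other, it comes to a -99.1 kcal/mol reaction energy between the minima at the two ends of the path, in electronic energy with zero-point energy at M06-2X/def2-TZVP//B3LYP-D3(BJ)/def2-SVP in the gas phase.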